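A: Here is the step: `[Cu:2]<-1([B:3]2OC(C)(C)C(C)(O2)C)(<-[CH2:4]=[CH:1]1CNc1sc(C(c2ccc(cc2)Cl)=O)c(n1)N)<-[P:5](c1ccccc1)(c1ccccc1)c1ccccc1>>[Cu:2](<-[P:5](c1ccccc1)(c1ccccc1)c1ccccc1)[C@@H:1]([CH2:4][B:3]1OC(C(O1)(C)C)(C)C)CNc1nc(N)c(C(=O)c2ccc(cc2)Cl)s1`. By the drawing, C4-B3 forms, and Cu2-B3 and Cu2-C4 break.

B: What happens here is the shift of a boryl group from copper to the end carbon of a bound alkene.

A: What sits on the metal?

B: In the starting complex Cu2 carries triphenylphosphine. Cu2 also holds the pinacol boronate ring through B3, and it holds the alkene C1-C4 side-on. C1 bears an aminomethyl arm that ends in a thiazole, and the thiazole carries an amino group and a chlorobenzoyl group.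

A: And the final drawing?

B: Cu2 keeps the phosphine and sits on C1. C1 is now a stereocentre with hydrogen, copper, the aminomethyl arm and a methylene that carries the boronate ring.

A: How was the path computed?

B: The neural network potential OrbMol v2 gave both energies and geometries; OrbMol v2 imitates ωB97M-V/def2-TZVPD, and a small network taught at that level on similar steps corrected energies and geometries alike.

A: Which spin state applies?

B: The complex was taken as a singlet at all three points.

A: Where does the account begin?

B: This is one step of the cycle, from a complex taken as already formed.

A: Does the opposite placement of copper and boron on the alkene enter?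

B: The drawing fixed the direction of addition, the calculation did not choose it, and the direction that puts Cu2 on C4 is not covered here.

A: And the ketone or the amino groups?

B: No other reactive group of the molecule was tried.

A: What happens to the copper contacts with the moving atoms?

B: Cu2-B3 runs from 2.03 Å before the step to 2.05 Å in the transition state. At the transition state Cu2-C4 stands at 1.97 Å; it is 2.06 Å before the step and 2.98 Å after the step.

A: And the alkene carbons?

B: Before the step C1-C4 is 1.38 Å, at the transition state 1.48 Å, after the step 1.56 Å. Cu2-C1 passes from 2.14 Å before the step to 2.01 Å at the transition state and to 1.97 Å after the step.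

A: The phosphine?

B: Cu2-P5 runs from 2.27 Å before the step to 2.17 Å in the transition structure and to 2.23 Å after the step.

A: And the new bond?

B: The saddle-point length of C4-B3 is left out, as the method fixes it less well. After the step C4-B3 is 1.56 Å.

A: Now the energies.

B: Energies are gas-phase electronic energy, counted from the starting form. This step has a 9.9 kcal/mol barrier. The path was followed from one starting conformer.

A: Is zero-point energy included?

B: Zero-point energy is left out of the electronic energies.

A: And where does the step end up?

B: Counted from the start, the final form is 15.9 kcal/mol lower, and the final form faces a return barrier of 25.8 kcal/mol.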